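Look at the starting molecule with me, `O=[C:4]1[O:6][C:1](=O)C[CH2:9]1`. You see a ring of five atoms. O6 sits between two carbonyl carbons, C1 and C4, and each of these carries its own oxygen outside the ring. The other two ring members are methylene groups; C9 is the one bonded to C4, and its neighbour is bonded to C1. On the product side stand `O=[C:1]1C[CH2:9]1`, a ketone in a ring of three carbons, and `O=[C:4]=[O:6]`, carbon dioxide.

Which bonds have to change? C1-O6 breaks. C9-C4 breaks as well. C9-C1 forms and closes the small ring. C4 leaves with O6 and with its outer oxygen. The reacting atoms C1, O6, C4 and C9 make up a ring of four atoms at the transition state.

What would you expect from the drawings alone? A forecaster who saw only the structures reasoned as follows. The forecaster judged the products to be poorer in energy terms than the anhydride, so it expected a transition state that would come late and look like the small ketone beside the departing carbon dioxide. The forecaster thought that breaking two bonds while closing a three-membered ring would demand a heavy distortion, and it expected a high barrier for that reason. On the sequence, the forecaster argued that O6 should be the best leaving group on C1. It expected the C1-O6 stretch to come first, and it thought that C9-C1 would be completed only at the very end. The forecaster pictured a single transition state with two stages: a stage of C1-O6 cleavage would be followed by a stage in which C9 would move over from C4 to C1.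

Now let us walk the path. Two conventions before any number. On energies, energies are given in electronic energy at B3LYP-D3(BJ)/def2-SVP in the gas phase, unless something else is named, and a barrier is counted from the minimum at the reactant end of the path. On the bonding measures, charges are IAO charges and bond orders are Wiberg bond orders in the IAO basis.

Start near the reactant end and keep your eye on the three bonds around C9 and O6. In the calculation, 25% into the stretch of the path in which the bonds change, the electronic energy at B3LYP-D3(BJ)/def2-SVP in the gas phase stands at 39.3 kcal/mol above the minimum at the reactant end of the path; C9-C1 is 2.18 Å long (bond order 0.05), C9-C4 is 1.58 Å long (0.91), C1-O6 is 1.78 Å long (0.58).

Where does the top of the path lie? The transition state comes at 69% of the stretch of the path in which the bonds change. At that top the computed profile shows a 79.7 kcal/mol barrier in electronic energy above the minimum at the reactant end of the path at B3LYP-D3(BJ)/def2-SVP in the gas phase. A single-point energy on the same geometries yields an 81.4 kcal/mol barrier in electronic energy above the minimum at the reactant end of the path at ωB97M-V/def2-TZVP//B3LYP-D3(BJ)/def2-SVP in the gas phase. As to the height, the blind forecast of 67.0 kcal/mol for the barrier in electronic energy above the minimum at the reactant end of the path at B3LYP-D3(BJ)/def2-SVP in the gas phase lies 12.7 kcal/mol under the calculated value. On the position of that summit: the blind forecast that the transition state would be late holds: judged by how far the bond changes have come, the transition state is late.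

Which bond goes first? The forecast that C1-O6 would change before C9-C1 along the path holds: along the path C9-C1 lags behind C1-O6. And how does C9-C4 stand against the carbon-oxygen bond? Along the path C1-O6 changes before C9-C4.

Do these changes fall apart into separate phases? The blind forecast that the path would run in two stages does not hold: along the path the bonds change in one stage.

Finally, move to the product end and look at the same three distances once again, now with the small ring and the carbon dioxide in view. Here 97% into the stretch of the path in which the bonds change, the electronic energy at B3LYP-D3(BJ)/def2-SVP in the gas phase stands at 58.4 kcal/mol above the minimum at the reactant end of the path; C9-C1 is 1.59 Å long (bond order 0.87), C9-C4 is 2.40 Å long (0.04), C1-O6 is 2.36 Å long (0.03).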